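`C[N+:7](C)(C)[N-:8][C:2](=[O:5])[c:9]1ccccn1`

Three bonds have to be settled in this case: C9-N8 has to form, and C9-C2 and N8-N7 have to break. Drawn with its labels, the step runs `C[N+:7](C)(C)[N-:8][C:2](=[O:5])[c:9]1ccccn1>>C[N:7](C)C.c1cc[c:9]([N:8]=[C:2]=[O:5])nc1`. The reactant `C[N+:7](C)(C)[N-:8][C:2](=[O:5])[c:9]1ccccn1` is a single molecule with formal charges on two neighbouring nitrogen atoms. N7 carries the positive charge and three methyl groups; N8 carries the negative charge and is bonded to N7 and to the carbonyl carbon C2. C2 holds O5 as its carbonyl oxygen, and its remaining bond goes to C9, a ring carbon. The ring is six-membered and holds one nitrogen atom. C9 is bonded to that ring nitrogen.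

Two molecules stand on the right. One is `C[N:7](C)C`, which holds N7 and its three methyl groups, now neutral. The other is `[O:5]=[C:2]=[N:8][c:9]1ccccn1`, where N8 is bonded to the ring carbon C9, and C2 is joined by double bonds to N8 and to O5. C2-N8 rises to a double bond. So C9 exchanges C2 for N8 as its partner, and N8 exchanges N7 for C9.

The step drawn here, read from left to right, is a Curtius-type rearrangement of an N-acyl aminimide, the carbon group passing from the acyl carbon to nitrogen as the tertiary amine leaves.

Energies and bond orders enter from here on. The level is B3LYP-D3(BJ)/def2-SVP in the gas phase and the energies are given in electronic energy, unless something else is named; a barrier is counted from the minimum at the reactant end of the path. Bond orders are Wiberg bond orders in the IAO basis and charges are IAO charges.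

The atoms to watch are C9, N8 and N7, the three that carry the bonds in question. At 3% of the stretch of the path in which the bonds change the electronic energy at B3LYP-D3(BJ)/def2-SVP in the gas phase is 10.5 kcal/mol above the minimum at the reactant end of the path, with C9-N8 at 2.30 Å (bond order 0.03), C9-C2 at 1.55 Å (0.89), N8-N7 at 1.59 Å (0.86).

Where does the transition state lie? The transition state lies at 40% of the stretch of the path in which the bonds change. The climb to that point comes to a barrier of 30.9 kcal/mol in electronic energy above the minimum at the reactant end of the path at B3LYP-D3(BJ)/def2-SVP in the gas phase. Beside it stands a barrier of 34.9 kcal/mol in electronic energy above the minimum at the reactant end of the path at ωB97M-V/def2-TZVP//B3LYP-D3(BJ)/def2-SVP in the gas phase.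

How far have the bond changes come at that saddle point? Judged by how far the bond changes have come at the transition state, 48% on average (under 40% early, over 60% late), the transition state is central; the per cent of the stretch says where it lies on the way, which is another measure. Which bond has come furthest there? N8-N7 is further along than C9-N8 at the transition state, and N8-N7 is further along than C9-C2 at the transition state.

Do the bonds change together or one after the other? Along the path C9-N8 lags behind N8-N7, and along the path C9-C2 lags behind N8-N7. And the two bonds at C9? Along the path C9-C2 and C9-N8 change together. At which point does each bond reach half of its change? N8-N7 reaches half of its change at 29% of the stretch of the path in which the bonds change, C9-C2 reaches half of its change at 46% of that stretch and C9-N8 reaches half of its change at 51% of that stretch.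

The atoms to watch from here are C2 and N7, the partners given up by C9 and N8. At 75% of the stretch of the path in which the bonds change the electronic energy at B3LYP-D3(BJ)/def2-SVP in the gas phase is 0.2 kcal/mol above the minimum at the reactant end of the path, with C9-N8 at 1.49 Å (bond order 0.87), C9-C2 at 1.95 Å (0.13), N8-N7 at 2.58 Å (0.01). At 75% of that stretch the path is not yet at its end: the energy there lies 35.6 kcal/mol above the minimum at the product end of the path. The step has a reaction energy of -35.4 kcal/mol in electronic energy between the minima at the two ends of the path at B3LYP-D3(BJ)/def2-SVP in the gas phase.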